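`C[C:2]#[C:6]C.COc1ccc([S:4][OH:1])cc1>>COc1ccc([S@@:4](/[C:6](C)=[CH:2]/C)=[O:1])cc1`

`C[C:2]#[C:6]C.Fc1c(F)c(F)c([S:4][OH:1])c(F)c1F>>C/[CH:2]=[C:6](\C)[S@:4](c1c(F)c(F)c(F)c(F)c1F)=[O:1]`

Taken from left to right as drawn, the one reaction is a syn addition of a sulfenic acid to an alkyne over five centres, giving the vinyl sulfoxide and so is the other.

Both reactions start from the same alkyne, in which C2 and C6 are joined by a triple bond and each of these two carbons carries a methyl group. Its partner on the left-hand side of each reaction is a sulfenic acid: S4 is bound to an aromatic ring and to O1, and O1 is bound to H1. The right-hand side of each reaction holds a single molecule, a vinyl sulfoxide, which contains all the atoms of the two partners. The changes of bonding are the same in the 4-methoxyphenyl member and the pentafluorophenyl member. Two bonds form, C6-S4 and C2-H1, and one breaks, O1-H1. C2-C6 is a triple bond on the left-hand side and a double bond on the right-hand side. The sulfur-oxygen bond is drawn single on the left-hand side and double on the right-hand side. The one group that is changed is the aromatic ring on S4. In the 4-methoxyphenyl member, this six-membered ring bears a methoxy group para to the ring carbon attached to S4. In the pentafluorophenyl member, each of the five other ring carbons bears a fluorine atom. On both sides of each reaction, the group stands directly on S4, an atom whose bonds change.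

Reactants and products keep their gas-phase structures, and the solvent model is applied to these in a single-point calculation; the reaction energies compared are electronic ones, from the single level B3LYP-D3(BJ)/def2-SVP; two reaction energies within 1.0 kcal/mol of each other are too close to call; otherwise the more negative one is named as the lower; right-hand side less left-hand side, taken between the separate, relaxed molecules of the two sides: that is either member's reaction energy.

In the gas phase the 4-methoxyphenyl member shows a reaction energy of -22.7 kcal/mol, the pentafluorophenyl member one of -19.3 kcal/mol: the 4-methoxyphenyl member is lower in reaction energy by 3.4 kcal/mol.

In a conductor-like polarizable continuum model of acetonitrile, -21.9 kcal/mol is computed as the reaction energy of the 4-methoxyphenyl member, -19.2 kcal/mol as that of the pentafluorophenyl member; the 4-methoxyphenyl member's reaction energy is the lower of the two, by 2.7 kcal/mol.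

The difference, the pentafluorophenyl member's reaction energy less the 4-methoxyphenyl member's, is itself a reaction energy: that of a formal exchange, the pentafluorophenyl member's reaction run forwards and the 4-methoxyphenyl member's run backwards.

Putting the conductor-like model of acetonitrile in place of the gas phase shifts the 4-methoxyphenyl member's reaction energy by +0.8 kcal/mol and the pentafluorophenyl member's by +0.1 kcal/mol; the difference between the two changes by 0.7 kcal/mol, from +3.4 kcal/mol to +2.7 kcal/mol.

For 217 pairs from 172 reactions of the class, the median sizes are 0.7 kcal/mol for the shift of a reaction energy and 0.5 kcal/mol for the change of a difference; in eight pairs out of ten the change stays at 0.9 kcal/mol or less; 144 pairs can be ranked in the gas phase, and in the conductor-like model of acetonitrile the ranking is unchanged in 133, reversed in none and lost, as too close, in 11; this pair is part of that count.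

If the pair is a new one of this class, the difference in the conductor-like model of acetonitrile can be put equal to the one in the gas phase, a rule that is off by 0.9 kcal/mol or less eight times out of ten; of the 144 ranked pairs the ranking survives in 133; single reaction energies are shifted more, but less than twice as much: 0.7 kcal/mol against 0.5 kcal/mol in the median; the accuracy of the continuum model is not what these counts test.

Carried over unchanged, this pair's difference would be off by 0.7 kcal/mol, within the 0.9 kcal/mol allowed; the 4-methoxyphenyl member stays the lower member, in the gas phase and in the conductor-like model of acetonitrile.

How often such an estimate holds was counted on some computed cases of the class; for further cases it may hold less often.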